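Which bonds change in the step `C[C:2]#[N+:7][S-:5].CO/[CH:9]=[CH:4]/C=O>>CO[C@H:9]1[C:2](C)=[N:7][S:5][C@@H:4]1C=O`, and what barrier does it have in two kinds of calculation?

In `C[C:2]#[N+:7][S-:5]` a methyl group sits on C2, which is triply bonded to N7; N7 carries a formal positive charge and is bonded to S5, which carries a formal negative charge. In `CO/[CH:9]=[CH:4]/C=O` a double bond joins C9 and C4: C9 bears a methoxy group, attached through its oxygen, and one hydrogen, while C4 bears a formyl group and one hydrogen. As drawn, from left to right, this step is a 1,3-dipolar cycloaddition of a nitrile sulfide to an alkene.

The three atoms C2, N7 and S5 form a chain with C2 and S5 as its ends, and the alkene offers C9 and C4. As drawn, C2, the end with the methyl group, pairs with C9, the alkene carbon with the methoxy group. S5, the end with the formal negative charge, pairs with C4, the alkene carbon with the formyl group. Two bonds form: C2-C9 and S5-C4. C2-N7 drops to a double bond, and C9-C4 drops to a single bond. The methyl, methoxy and formyl groups stay on the atoms that bear them in the reactants.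

The product `CO[C@H:9]1[C:2](C)=[N:7][S:5][C@@H:4]1C=O` holds a new five-membered ring of carbon, nitrogen and sulfur atoms, and it carries no formal charges. C9 now bears C2, and C4 now bears S5, which makes each of these two carbons a stereocentre, and C2 keeps its methyl group beside its double bond to N7.

The geometries come from B3LYP-D3(BJ)/def2-SVP; the barriers, electronic energies in the gas phase, count from the separated molecules. +5.6 kcal/mol: by so much this step's barrier moves from B3LYP-D3(BJ)/def2-SVP, 5.8 kcal/mol, to ωB97M-V/def2-TZVP, 11.4 kcal/mol. The 453 steps of its class computed alike show +5.1 kcal/mol in the median for that change, eight of ten between +4.1 kcal/mol and +6.2 kcal/mol: this step lies inside that span. The barrier at B3LYP-D3(BJ)/def2-SVP with the class's median added came within 1.1 kcal/mol of the barrier at ωB97M-V/def2-TZVP in eight of ten or more of these steps: allow for as much on a next step of the class. For this step the sum is 10.9 kcal/mol and the barrier at ωB97M-V/def2-TZVP 11.4 kcal/mol: 0.5 kcal/mol apart, within the allowance.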